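Which bonds change, and between which atoms, in the step `Cl[C:4]#[N+:6][O-:2].C/[CH:7]=[N:5]/C>>C[C@@H:7]1[O:2][N:6]=[C:4](Cl)[N:5]1C`?

The ring of atoms in which the bonds change has five members at the saddle point: O2, N6, C4, N5 and C7. The step drawn here, read from left to right, is a 1,3-dipolar cycloaddition of a nitrile oxide to an imine.

Three of these five atoms, O2, N6 and C4, belong to the nitrile oxide `Cl[C:4]#[N+:6][O-:2]`, and the other two, N5 and C7, belong to the imine `C/[CH:7]=[N:5]/C`. Neither reactant holds a ring as drawn. In the nitrile oxide, O2 is bonded to N6, and N6 is joined to C4 by a triple bond. N6 carries a formal positive charge and O2 a formal negative charge. Beyond N6, the only substituent on C4 is a chlorine atom. In the imine, C7 and N5 are joined by a double bond. C7 bears a methyl group and one hydrogen, and N5 bears a methyl group.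

Two bonds form. C4-N5 joins the carbon end of the nitrile oxide to the imine nitrogen, and O2-C7 joins the oxygen end of the nitrile oxide to the imine carbon. N5-C7 drops to a single bond. C4-N6 is drawn as a triple bond in the reactant and as a double bond in the product.

The product `C[C@@H:7]1[O:2][N:6]=[C:4](Cl)[N:5]1C` is a new five-membered ring with no formal charge as drawn. In it, C4 keeps its chlorine and now bears N5, and C7 is a stereocentre that now bears O2.

Both barriers count from the separated molecules, at B3LYP-D3(BJ)/def2-SVP in the gas phase, with geometries and harmonic frequencies of that level; in this class two molecules meet at the saddle point.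

Vibrations keep half a quantum each even at absolute zero: the zero-point energy; its change on the way to the saddle point goes into the barrier.

This reaction's barrier: 2.9 kcal/mol in electronic energy, 3.7 kcal/mol with zero-point energy; the correction is +0.8 kcal/mol.

Over 57 counted reactions of the class: a median of +0.8 kcal/mol, +0.5 kcal/mol to +1.4 kcal/mol for four in five.

Among these reactions a correction of +0.8 kcal/mol brought the electronic barrier to the one with zero-point energy, within a margin of 0.6 kcal/mol, in at least four cases in five.

2.9 kcal/mol plus 0.8 kcal/mol makes 3.7 kcal/mol; computed: 3.7 kcal/mol; the gap, 0.0 kcal/mol, lies inside the margin.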